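The reactant side as drawn is a cyclopropane that bears a primary amino group on one ring carbon and, on the neighbouring ring carbon, an imine carbon with a methyl group.

`[H]/[N:2]=[C:7](\C)C1[CH2:5][CH:9]1[NH2:3]>>[H]/[N:3]=[CH:9]/C1[C:7](C)([NH2:2])[CH2:5]1`

On the product side there is again a three-membered ring. Two bonds form, C5-C7 and N2-H3, and two bonds break, C9-C5 and N3-H3. At the transition state the reacting atoms form a ring of six atoms.

Reactant end of the path, transition state, product end: in that order, the Wiberg orders (IAO basis, at B3LYP-D3(BJ)/def2-SVP) of the bonds that change: C5-C7 0.01, 0.24, 0.96; N2-H3 0.05, 0.47, 0.88; C9-C5 0.97, 0.33, 0.01; N3-H3 0.87, 0.43, 0.04; C9-N3 1.06, 1.59, 1.92; C7-N2 1.87, 1.61, 1.04.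

C9-C5 is an edge of the drawn cyclopropane, from the ring methylene to the carbon with the amino group, and C5-C7 joins that methylene to the imine carbon. In the calculation, among the bonds that form or break the one furthest along at the transition state is C9-C5, which breaks, at 67% of its change in bond order; the one least far along is C5-C7, which forms, at 24%.

Over the bonds that form or break (C5-C7, N2-H3, C9-C5 and N3-H3), and not over those that only change their order, the synchronicity at the transition state comes to 0.83; at 1 all of them would have gone through the same share of their change in bond order.

The IAO charges on the named atoms, at B3LYP-D3(BJ)/def2-SVP, in e, again at the reactant end of the path, the transition state and the product end: C5 -0.29, -0.53, -0.29; C9 0.01, 0.04, 0.06; N3 -0.55, -0.46, -0.45; H3 0.24, 0.26, 0.24; N2 -0.46, -0.43, -0.56; C7 0.20, 0.21, 0.16.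

C5 is the ring methylene, the one carbon that is cut from its old ring neighbour and joined to the carbon with the methyl group. By the computed charges, C5 is more negative at the transition state than at either end of the path: by 0.24 e than at the reactant end, by 0.24 e than at the product end.

Taken together, the named atoms bear more charge, whatever its sign, at the transition state than at either end of the path.

Added up over the changing bonds that end at one atom, the Wiberg orders at the reactant end of the path, at the transition state and at the product end come to: C5 (C5-C7 and C9-C5): 0.98, 0.57, 0.97, lowest at the transition state.

Where a labelled atom with two or more changing bonds is more negative at the transition state than at either end of the path, the sum of these bonds' orders is lowest at the transition state, by 0.10 or more against both ends, in 95 of every 100 such atoms in the steps computed for this set as this one was, neither lowest nor highest by that much in 5, and highest in 0; C5 belongs to the 95 with the lowest sum at the transition state.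

For this step, in which the methylene changes its partner and H3 passes from one nitrogen to the other nitrogen, the calculation gives a barrier in electronic energy above the minimum at the reactant end of the path at ωB97M-V/def2-TZVP//B3LYP-D3(BJ)/def2-SVP in the gas phase that comes to 53.5 kcal/mol.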